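I start with what the forecaster could see. It had the drawn structures, the list of bonds that change, the level, the medium and the questions. It had no number from the calculation. I want to hold to that split.

The reactant is `C[C@H]1OC[C@H]2C[C@H]21`, with labels `C1O[C@H:4]([CH3:9])[C@H:3]2[C@@H]1[CH2:5]2`. A five-membered ether ring is fused to a cyclopropane. C4 carries the ring oxygen and the methyl carbon C9. C3 and C5 are cyclopropane carbons. The products are `C=COCC1C=C1` and `[H][H]`.

I go through the bonds. C4-C3 breaks, and that opens the ether ring. C9-H9 breaks at the methyl group. C5-H5 breaks at the cyclopropane methylene. H9-H5 forms, and the two hydrogens leave as one molecule. C9-C4 rises to a double bond. C5-C3 rises to a double bond. I count the reacting atoms: H9, C9, C4, C3, C5, H5. That is a ring of six.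

Now the forecast. The forecaster reasoned that three sigma bonds would have to be given up in one motion. It reasoned that only one strong new sigma bond and two weak pi bonds would come back in return. The barrier should therefore stand above that of ordinary pericyclic steps, in the forecaster's view. The forecaster thought that the products would lie above the reactant, since a cyclopropene ring would cost more than the cyclopropane it replaces. It reasoned that opening the ether ring would not make up for that. The forecaster judged that the oxygen on C4 and the cyclopropane carbon-hydrogen bond would help only a little. From the costly products it expected a transition state that looks like the products. C4-C3 should then be well stretched there, and C5-H5 should be clearly elongated. On this it committed to a barrier, to two lengths and to a position of the transition state.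

Next I take the geometry of the calculation. I want the starting lengths as a reference. The reactant has C4-C3 measuring 1.52 Å at the reactant end of the path and C5-H5 measuring 1.09 Å. Then I move to the saddle point, where the calculation gives 0.89 Å for H9-H5 and 1.70 Å for C9-H9 and 2.34 Å for C4-C3 and 1.62 Å for C5-H5 at the transition state.

How far have the bonds gone? I need a convention here: the charges are IAO charges and the bond orders are of Wiberg's kind, in the IAO basis, at B3LYP-D3(BJ)/def2-SVP. With that fixed, the four forming and breaking bonds have made 70% of their change in bond order on average at the transition state. Among the breaking bonds, at the transition state, C9-H9, C4-C3 and C5-H5 are about equally far along. The calculation also gives a synchronicity of 0.97 at the transition state. As for the shape of the path, the path runs in one stage.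

Now the height. I fix the convention once: the level is ωB97M-V/def2-TZVP//B3LYP-D3(BJ)/def2-SVP in the gas phase and the energies are given in electronic energy, unless something else is named; a barrier is counted from the minimum at the reactant end of the path. The calculation gives a 120.8 kcal/mol barrier in electronic energy above the minimum at the reactant end of the path at ωB97M-V/def2-TZVP//B3LYP-D3(BJ)/def2-SVP in the gas phase. Across the whole step it gives a reaction energy of 84.5 kcal/mol in electronic energy between the minima at the two ends of the path at ωB97M-V/def2-TZVP//B3LYP-D3(BJ)/def2-SVP in the gas phase.

I go through the guesses one by one. On the carbon-carbon length: the blind forecast of 2.20 Å for C4-C3 at the transition state came out 0.14 Å too short, which counts as a hit. On the carbon-hydrogen length: the forecast of 1.48 Å for C5-H5 came out 0.14 Å too short, which counts as a hit. On the position along the path: the blind forecast that the transition state would be late holds: the transition state is late. On the height: the blind forecast of 86.0 kcal/mol for the barrier in electronic energy above the minimum at the reactant end of the path at ωB97M-V/def2-TZVP//B3LYP-D3(BJ)/def2-SVP in the gas phase came out 34.8 kcal/mol too low.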